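`CC[C@@:3]1(c2ccccc2OC)[CH2:7][C:4](=O)[O:9]1>>CC[C:3](c1ccccc1OC)=[O:9].O=[C:4]=[CH2:7]`

`CC[C@:3]1(C=O)[CH2:7][C:4](=O)[O:9]1>>CC[C:3](C=O)=[O:9].O=[C:4]=[CH2:7]`

Read from left to right, both reactions drawn here are of one class: each is a [2+2] cycloreversion of a beta-lactone to a ketene and a carbonyl compound.

One group is swapped between the two structures, and the rest of the drawing is the same, apart from the configuration at C3, which does not affect the barriers. The 2-methoxyphenyl member carries a benzene ring on C3, with a methoxy group on the ring carbon next to the point of attachment. The formyl member carries an aldehyde group on C3, joined through its carbon. Each starting molecule is a beta-lactone, a four-membered ring of three carbons and one oxygen. The ring atoms are C3, C7, C4 and O9. C3 is bonded to O9 and, besides the swapped group, bears an ethyl group. C7 is a ring methylene, and C4 is the ring carbonyl carbon, bonded to O9 and carrying an oxygen outside the ring. In both members the ring comes apart in one reaction step: C7-C3 breaks and O9-C4 breaks. C7-C4 rises to a double bond, and C3-O9 rises to a double bond. The swapped group sits directly on C3, an atom that loses a ring bond, and it stays attached there. Both members give the same ketene, with C4 and C7 as its two carbons. The 2-methoxyphenyl member also gives an aryl ethyl ketone. The formyl member also gives a compound with two neighbouring carbonyl groups, the ketone at C3 beside the aldehyde.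

No structure is optimised anew for the other kind of energy: geometries and harmonic frequencies are those of B3LYP-D3(BJ)/def2-SVP; the two barriers have one kind of zero: the reactant at its lowest located minimum; all barriers here come from one level, B3LYP-D3(BJ)/def2-SVP, in the gas phase; a gap is called only where it is larger than 1.0 kcal/mol; a free energy here means 298.15 K and an ideal gas at 1 atm for every molecule.

In electronic energy, the 2-methoxyphenyl member has a barrier of 48.5 kcal/mol and the formyl member one of 52.1 kcal/mol; between the two lies a gap of 3.6 kcal/mol, the 2-methoxyphenyl member being the lower.

In free energy the calculation gives 46.0 kcal/mol for the 2-methoxyphenyl member and 48.9 kcal/mol for the formyl member; between the two lies a gap of 2.9 kcal/mol, the 2-methoxyphenyl member being the lower.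

The 2-methoxyphenyl member's barrier moves by -2.5 kcal/mol from electronic energy to free energy, the formyl member's by -3.2 kcal/mol: the gap (the formyl member's barrier less the 2-methoxyphenyl member's) goes from +3.6 kcal/mol to +2.9 kcal/mol and so moves by 0.7 kcal/mol.

Among 170 counted pairs that 138 reactions of the class form, barriers move by 3.4 kcal/mol in the median, gaps by 0.5 kcal/mol, each taken without its sign; in eight of ten pairs the gap moves by 0.8 kcal/mol at most; of the 129 pairs whose gap is called in electronic energy, the order is kept in free energy by 115, turned round by none and too close to call for 14; this pair is one of those counted.

If a further pair of this class is in question, carry the gap over from electronic energy to free energy unchanged and allow 0.8 kcal/mol, which covers eight cases of ten; the barriers themselves move at least twice as far: 3.4 kcal/mol in the median against 0.5 kcal/mol; how true the harmonic treatment is lies outside these numbers.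

With 0.7 kcal/mol, the move of this pair's gap lies within the 0.8 kcal/mol that eight of ten keep; the order of the two holds, with the 2-methoxyphenyl member the lower in electronic energy as in free energy.

How often such an estimate holds was counted on some computed cases of the class; for further cases it may hold less often.

Outside that comparison, on the same geometries, the more reliable ωB97M-V/def2-TZVP gives electronic barriers of 56.2 kcal/mol for the 2-methoxyphenyl member and 57.2 kcal/mol for the formyl member. By those values the two barriers are too close to rank. In free energy, by the same corrections as above, they become 53.7 kcal/mol for the 2-methoxyphenyl member and 54.0 kcal/mol for the formyl member, so there the two barriers are too close to rank.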